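A: Begin at the reactant end of the path. The step as drawn is `CCO/[CH:7]=[CH:3]/[CH2:8][N:9]=[N+:6]=[N-:4]>>CCO[C@H:7]([CH:3]=[CH2:8])[N:4]=[N+:6]=[N-:9]`.

B: What is bonded to what on the left?

A: The ethoxy group stands on C7, C7 is double-bonded to C3, and C3 is joined to C8. C8 carries the azide through N9, and the azide runs N9, N6, N4, with the formal positive charge on N6 and the formal negative charge on N4.

B: And on the right, in `C=C[C@H](N=[N+]=[N-])OCC`?

A: C7 now bears the ethoxy group, C3 and N4, and it is drawn as a stereocentre. C3 is double-bonded to C8, which ends the chain as a methylene group. The azide runs the other way round: N4 stands on carbon, and N9 is the terminal nitrogen.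

B: Which bonds change as drawn?

A: N4-C7 forms and N9-C8 breaks. C3-C7 drops to a single bond, and C8-C3 rises to a double bond. The six atoms of the chain are C7, C3, C8, N9, N6 and N4.

B: What class of step is that?

A: As drawn, from left to right, this step is a [3,3]-sigmatropic shift of an allylic azide (Winstein rearrangement).

B: Then walk the path, and name the bonds to watch.

A: Watch N4-C7 and N9-C8. For the energies, what follows is electronic energy at B3LYP-D3(BJ)/def2-SVP in the gas phase wherever nothing else is named, with each barrier counted from the minimum at the reactant end of the path. Bond orders are Wiberg bond orders in the IAO basis. Look at N4-C7 and N9-C8 along the way: at 25% of the stretch of the path in which the bonds change the electronic energy at B3LYP-D3(BJ)/def2-SVP in the gas phase is 15.7 kcal/mol above the minimum at the reactant end of the path, with N4-C7 at 2.50 Å (bond order 0.11), N9-C8 at 1.86 Å (0.59).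

B: Where does the transition state lie?

A: The transition state comes at 50% of the stretch of the path in which the bonds change.

B: How far have the bond changes come there?

A: Judged by how far the bond changes have come at the transition state, 50% on average (under 40% early, over 60% late), the transition state is central; the per cent of the stretch says where it lies on the way, which is another measure.

B: How high is the barrier?

A: The calculation finds a barrier of 19.8 kcal/mol in electronic energy above the minimum at the reactant end of the path at B3LYP-D3(BJ)/def2-SVP in the gas phase. Beside it stands a barrier of 23.3 kcal/mol in electronic energy above the minimum at the reactant end of the path at ωB97M-V/def2-TZVP//B3LYP-D3(BJ)/def2-SVP in the gas phase.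

B: Which bond has moved on further at the transition state, N4-C7 or N9-C8?

A: At the transition state, N4-C7 is less advanced than N9-C8.

B: Do the two bonds change together or one after the other?

A: Along the path N9-C8 changes before N4-C7. Along the path the bonds change in one stage.

B: And N4-C7 and N9-C8 beyond the transition state?

A: At 98% of the stretch of the path in which the bonds change the electronic energy at B3LYP-D3(BJ)/def2-SVP in the gas phase is 8.4 kcal/mol above the minimum at the reactant end of the path, with N4-C7 at 1.59 Å (bond order 0.80), N9-C8 at 2.79 Å (0.03). At 98% of that stretch the path is not yet at its end: the energy there lies 5.8 kcal/mol above the minimum at the product end of the path. Next comes a reaction energy in electronic energy between the minima at the two ends of the path at B3LYP-D3(BJ)/def2-SVP in the gas phase that comes to 2.6 kcal/mol.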